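Let's begin with what the forecaster could see, and what it could not. It had the structures, the list of bonds that change and the question of how the step runs. What it did not have is any number from the calculation. You start from the same place, so look at the step as drawn: `O=C[C@H]1[C@H](c2ccco2)[C@H:2]2[C:7](=O)[O:1][C@@H:6]1[CH:3]=[CH:8]2>>O=[C:7]=[O:1].O=C[C@H]1[C@H](c2ccco2)[CH:2]=[CH:8][CH:3]=[CH:6]1`. The step drawn here, read from left to right, is a retro-Diels-Alder loss of carbon dioxide from the bicyclic adduct of a 2-pyrone and an alkene.

Read the left side slowly. C2 is bonded to C7, C7 carries a carbonyl oxygen and is bonded to O1, and O1 is bonded to C6. That bridge spans the ring. C3 and C8 share the double bond. The aldehyde group stands on the ring carbon bonded to C6, and the furyl group stands on the ring carbon bonded to C2. Now read the right side. Two bonds break, C2-C7 and C6-O1. C7 and O1 leave as carbon dioxide, with O1-C7 rising to a double bond. In the ring, C2-C8 and C3-C6 rise to double bonds, and C8-C3 drops to a single bond.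

What would you reason from those structures alone? The forecaster argued that the carbon-oxygen bond should be weaker and more polarizable than the carbon-carbon bond. It reasoned that stretching C6-O1 should build allylic cation character on C6, and the adjacent alkene should delocalize that character. A carboxylate-like fragment was expected on C7. The carbon-carbon bond should trail, so C6-O1 should be stretched further than C2-C7 at the transition state. The forecaster concluded with one length for each of the two bonds. It reasoned that both bonds would be partly broken and the new pi system partly formed, so the transition state should lie roughly midway. How high is the climb? The forecaster reasoned that bicyclic lactones of this type should fragment on heating below the point where the organic frame decomposes. From that it inferred a figure for the barrier.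

Now for the calculation, beginning with the geometry. Take the carbon-carbon bond: the optimised structure goes from a C2-C7 distance of 1.53 Å at the reactant end of the path to a C2-C7 distance of 1.76 Å at the transition state. The forecast of 2.12 Å for C2-C7 is 0.36 Å longer than the calculated value. And the carbon-oxygen bond? It runs from a C6-O1 distance of 1.45 Å at the reactant end of the path to a C6-O1 distance of 2.20 Å at the transition state. The forecast of 2.28 Å for C6-O1 is 0.08 Å longer than the calculated value and counts as a hit.

Lengths are one measure, and bonding is another. Bond orders are Wiberg bond orders in the IAO basis and charges are IAO charges, at B3LYP-D3(BJ)/def2-SVP. The two breaking bonds show a bond order of 0.61 for C2-C7 at the transition state and a bond order of 0.26 for C6-O1. Around the ring, the saddle point has a bond order of 1.25 for C2-C8, a bond order of 1.44 for C3-C6 and a bond order of 1.45 for C8-C3. Inside the departing bridge you find a bond order of 1.48 for O1-C7. How far has each breaking bond come? C2-C7 has made 35% of its change in bond order, and C6-O1 has made 71% of its change in bond order. The two breaking bonds have made 53% of their change in bond order on average. The blind forecast that the transition state would be central holds: the saddle point is central. As for the path itself, the path has a single stage.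

That leaves the energy, so you need the setting. The setting, unless another is named: free energy (low modes after Grimme, 1 atm), ωB97M-V/def2-TZVP//B3LYP-D3(BJ)/def2-SVP, the gas phase, with a barrier measured from the reactant at its lowest located minimum. From one side of the arrow to the other, the calculation gives a reaction energy of -18.3 kcal/mol in free energy (low modes after Grimme, 1 atm) between the separate, relaxed molecules of the two sides at ωB97M-V/def2-TZVP//B3LYP-D3(BJ)/def2-SVP in the gas phase. And the climb? The step has to pass a 36.4 kcal/mol barrier in free energy (low modes after Grimme, 1 atm) above the reactant at its lowest located minimum at ωB97M-V/def2-TZVP//B3LYP-D3(BJ)/def2-SVP in the gas phase. The blind forecast of 31.0 kcal/mol for the barrier in free energy (low modes after Grimme, 1 atm) above the reactant at its lowest located minimum at ωB97M-V/def2-TZVP//B3LYP-D3(BJ)/def2-SVP in the gas phase lies 5.4 kcal/mol under the calculated value.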